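`O=[N+]([O-])c1cccc(-c2cc[c:9](-[c:3]3[n:8][o:6][c:4](=O)[o:7]3)cc2)c1`

The bonds to be made and broken, C9-N8, C9-C3, N8-O6 and C4-O7, are read from the drawn step `O=[N+]([O-])c1cccc(-c2cc[c:9](-[c:3]3[n:8][o:6][c:4](=O)[o:7]3)cc2)c1>>O=[C:4]=[O:6].O=[N+]([O-])c1cccc(-c2cc[c:9]([N:8]=[C:3]=[O:7])cc2)c1`. As drawn, from left to right, this step is a loss of carbon dioxide from a dioxazolone to an isocyanate (the Lossen type). The reactant holds a five-membered dioxazolone ring, running C3, N8, O6, C4, O7 and back to C3. C4 carries an unlabelled carbonyl oxygen outside the ring. C3 carries a benzene ring through its carbon C9. That benzene ring bears, para to C9, a second benzene ring, and the second ring bears a nitro group meta to the link between the two rings. Two molecules stand on the product side. One is carbon dioxide, in which C4 holds O6 and the unlabelled oxygen. The other is an aryl isocyanate, in which N8 is bonded to C9 and double-bonded to C3, and C3 is double-bonded to O7. One bond forms and three break. C9-N8 is the new bond. C9-C3 breaks, and C9 passes from C3 to N8. N8-O6 breaks, and C4-O7 breaks, which opens the ring at two places and separates the unit of C4 and O6 from the unit of N8, C3 and O7. C3-O7 rises to a double bond, and O6-C4 rises to a double bond. C9 is an aromatic carbon, and each labelled atom is free of hydrogen. The only formal charges in the drawing sit on the nitro group, a positive nitrogen and a negative oxygen. All energies are electronic energies in the gas phase; only the level of the energy changes: the geometries are those of B3LYP-D3(BJ)/def2-SVP; a reaction energy is the difference between the separate, relaxed molecules of the two sides. This step's reaction energy reads -41.4 kcal/mol at B3LYP-D3(BJ)/def2-SVP and -45.1 kcal/mol at B3LYP-D3(BJ)/def2-TZVP: a shift of -3.7 kcal/mol. Over 256 counted steps of this class, the median shift is -3.9 kcal/mol and eight of ten fall between -4.5 kcal/mol and -3.5 kcal/mol; among those counted, this step lies inside that span. With a further step of this class in hand, the reaction energy at B3LYP-D3(BJ)/def2-TZVP is estimated as the one at B3LYP-D3(BJ)/def2-SVP less 3.9 kcal/mol; the margin is 0.6 kcal/mol, that span's farthest reach from its median; such a margin covers the move from one level to the other and says nothing of the error left at the second. For this step the rule yields -41.4 kcal/mol less 3.9 kcal/mol, that is -45.3 kcal/mol; the value computed at B3LYP-D3(BJ)/def2-TZVP is -45.1 kcal/mol; 0.2 kcal/mol apart, inside the margin.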